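Notes for later. What the forecaster could see: the structures, the bonds that change, the level, the medium and what was asked. What it could not see: any number of the calculation.

The step as drawn: `CCOC(=O)[C:8]1=[CH:6][C@@H:5](C)[C:3](=[O:4])[CH2:1]1>>CCOC(=O)[C:8](/[CH:6]=[CH:5]\C)=[CH2:1].[C-:3]#[O+:4]`.

The step drawn here, read from left to right, is a cheletropic loss of carbon monoxide from a cyclic ketone to a diene.

The left side is a five-membered ring ketone with an ester group and a methyl group on it. Going round the ring, C8 carries the ester and is double-bonded to C6, C6 is joined to C5, and C5 carries the methyl. C5 is joined to C3, the carbonyl carbon with O4, and C1, a methylene, links C3 back to C8. On the right the ring is gone. C5-C3 breaks and C1-C3 breaks, and C3 leaves with O4 as carbon monoxide. C5-C6 rises to a double bond, C8-C1 rises to a double bond, and C6-C8 drops to a single bond.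

From these structures the forecaster reasoned that the methyl on C5 would weaken C5-C3. It expected that bond to stretch further than C1-C3, the bond from the unsubstituted methylene. The forecaster expected the ester on C8 to pull the barrier down somewhat by conjugating with the forming diene. It argued that the new double bonds and the triple bond of carbon monoxide would repay the loss of two carbon-carbon single bonds only in part, so the climb should stay costly. The forecaster judged the step to be close to thermoneutral, with diene conjugation and carbon monoxide formation balancing the lost single bonds. It concluded that the transition state should sit at the middle of the path.

Now the two bonds to C3. Both are drawn as single bonds, and the calculation has a C5-C3 distance of 1.54 Å at the reactant end of the path beside a C1-C3 distance of 1.53 Å. At the methyl-bearing end, the optimised structure has a C5-C3 distance of 2.18 Å at the transition state. The forecast of 2.25 Å for C5-C3 was 0.07 Å too long, which counts as a hit. At the methylene end, the computed value is a C1-C3 distance of 2.13 Å. The forecast of 2.05 Å for C1-C3 was 0.08 Å too short, which counts as a hit. C5-C3 at the transition state, 2.18 Å, is longer than C1-C3, 2.13 Å.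

How much bonding is left in them? Bond orders are Wiberg bond orders in the IAO basis and charges are IAO charges, at B3LYP-D3(BJ)/def2-SVP. The pair breaking away from C3 shows C5-C3 with a bond order of 0.35 at the transition state and C1-C3 with a bond order of 0.40. The four remaining ring carbons have C5-C6 with a bond order of 1.42, C6-C8 with a bond order of 1.37 and C8-C1 with a bond order of 1.37. The departing carbonyl group has C3-O4 with a bond order of 2.27. C5-C3 stands at 63% of its change in bond order, and C1-C3 stands at 59% of its change in bond order. On average the two breaking bonds stand at 61% of their change in bond order. At the transition state, C5-C3 and C1-C3 are about equally far along. The blind forecast that the transition state would be central does not hold: this is a late transition state. Along the path the bonds change in one stage.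

Next, the charges on the three carbons that lose these bonds. C3 carries 0.39 e on C3 at the reactant end of the path and then 0.20 e on C3 at the transition state. C5 carries -0.15 e on C5 at the reactant end of the path and then -0.10 e on C5 at the transition state. C1 carries -0.30 e on C1 at the reactant end of the path and then -0.25 e on C1 at the transition state.

Now the energies. Energies are given in electronic energy with zero-point energy at ωB97M-V/def2-TZVP//B3LYP-D3(BJ)/def2-SVP in the gas phase, unless something else is named, and a barrier is counted from the minimum at the reactant end of the path. For the whole step, the calculation gives a reaction energy of 22.2 kcal/mol in electronic energy with zero-point energy between the minima at the two ends of the path at ωB97M-V/def2-TZVP//B3LYP-D3(BJ)/def2-SVP in the gas phase. At this level and between these minima, the step is more uphill than the forecaster's guess of close to thermoneutral. Two solvents enter as continuum media as well. Going from the gas phase to a conductor-like polarizable continuum model of toluene at B3LYP-D3(BJ)/def2-SVP, in electronic energy, raises the barrier, counted from the reactant at its lowest located minimum, by 1.3 kcal/mol. Going from the gas phase to the SMD (solvation model based on density) continuum model of toluene at B3LYP-D3(BJ)/def2-SVP, in electronic energy, raises the barrier, counted from the reactant at its lowest located minimum, by 2.8 kcal/mol. Going from the gas phase to a conductor-like polarizable continuum model of acetonitrile at B3LYP-D3(BJ)/def2-SVP, in electronic energy, raises the barrier, counted from the reactant at its lowest located minimum, by 2.3 kcal/mol. Going from the gas phase to the SMD (solvation model based on density) continuum model of acetonitrile at B3LYP-D3(BJ)/def2-SVP, in electronic energy, raises the barrier, counted from the reactant at its lowest located minimum, by 3.7 kcal/mol.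

Last comes the barrier itself, across the functionals and basis sets. With the saddle point and the minima on both sides kept as optimised at B3LYP-D3(BJ)/def2-SVP, the barrier in electronic energy with zero-point energy above the minimum at the reactant end of the path in the gas phase comes to 52.6 kcal/mol at B3LYP-D3(BJ)/def2-SVP, 49.1 kcal/mol at B3LYP-D3(BJ)/def2-TZVP, 59.9 kcal/mol at PBE0-D3(BJ)/def2-SVP, 61.8 kcal/mol at ωB97X-D/def2-SVP and 55.9 kcal/mol at ωB97M-V/def2-TZVP. The blind forecast of 45.0 kcal/mol for the barrier in electronic energy with zero-point energy above the minimum at the reactant end of the path at ωB97M-V/def2-TZVP//B3LYP-D3(BJ)/def2-SVP in the gas phase was 10.9 kcal/mol too low.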